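The forecaster could see the two structures, the bonds that change, the level and the medium. The numbers of the calculation stayed hidden from it.

What is on the page? The reaction as drawn is `C[C:8](C)=[N+:2]=[N-:6].Clc1cccc(C[C:1]#[CH:5])c1>>C[C:8]1(C)[N:2]=[N:6][C:1](Cc2cccc(Cl)c2)=[CH:5]1`. The step drawn here, read from left to right, is a 1,3-dipolar cycloaddition of a diazo compound to an alkyne. Partner A is `C[C:8](C)=[N+:2]=[N-:6]`, which bears N2, N6 and C8, and partner B is `[CH:5]#[C:1]Cc1cccc(Cl)c1`, which bears C1 and C5.

Which atoms are involved? C8 carries two methyl groups and is joined by a double bond to N2, which is bonded in turn to the terminal N6. N2 bears the formal positive charge and N6 the formal negative one. C5 is the terminal alkyne carbon. C1 is the internal one, and a methylene links it to a benzene ring with a chlorine in the meta position. Two bonds form, C8-C5 and N6-C1, and a ring of five atoms closes through C8, N2, N6, C1 and C5. C8-N2 is drawn double in partner A and single in the product. C5-C1 is drawn triple in partner B and double in the product.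

What could be reasoned from this alone? The forecaster reasoned that the two methyl groups would raise the highest occupied orbital of partner A and make C8 its more nucleophilic end. It reasoned that the benzene ring would hardly polarise the triple bond from behind its methylene. The forecaster expected the occupied orbital of partner A to meet the empty orbital of partner B as the main interaction. The forecaster judged that C8-C5 should be the more advanced forming bond at the transition state. It expected N6-C1 to trail with its less nucleophilic nitrogen and its substituted carbon. The forecaster reasoned that distorting the linear alkyne and the diazo unit would add to the barrier of an unactivated alkyne. It expected an exothermic ring closure and concluded that the transition state would be early.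

How high is the climb, and where does the path end? Unless something else is named, barriers are counted from the complex of the two partners and given in electronic energy with zero-point energy, in the gas phase, at ωB97M-V/def2-TZVP//B3LYP-D3(BJ)/def2-SVP. The two ends of the path are separated by a reaction energy of -49.5 kcal/mol between the minima at the two ends of the path, in electronic energy with zero-point energy at ωB97M-V/def2-TZVP//B3LYP-D3(BJ)/def2-SVP in the gas phase. Between them the calculation gives an 18.9 kcal/mol barrier above the complex of the two partners, in electronic energy with zero-point energy at ωB97M-V/def2-TZVP//B3LYP-D3(BJ)/def2-SVP in the gas phase. The blind forecast of 14.0 kcal/mol for the barrier in electronic energy with zero-point energy above the complex of the two partners at ωB97M-V/def2-TZVP//B3LYP-D3(BJ)/def2-SVP in the gas phase lies 4.9 kcal/mol under the calculated value.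

What kind of path is it? The path has a single stage. The saddle point carries a single imaginary frequency of 450i cm-1. Of the stretching of the two forming bonds in the imaginary mode, C8-C5 makes up 60%, and of the stretching of the two forming bonds in the imaginary mode, N6-C1 makes up 40%.

How wide are the gaps between the reacting atoms at that point? The optimised structure has C8-C5 at 2.23 Å at the transition state. The forecast of 2.20 Å for C8-C5 is 0.03 Å shorter than the calculated value and counts as a hit. The second new bond appears in the calculation as N6-C1 at 2.37 Å. The forecast of 2.50 Å for N6-C1 is 0.13 Å longer than the calculated value and counts as a hit. The finished ring has C8-C5 at 1.50 Å at the product end of the path and N6-C1 at 1.44 Å.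

How much of the electronic change has happened at the saddle point? Bond orders are Wiberg bond orders in the IAO basis and charges are IAO charges, at B3LYP-D3(BJ)/def2-SVP. The new contacts appear as C8-C5 with a bond order of 0.29 at the transition state and N6-C1 with a bond order of 0.23. Among the bonds already present stand C8-N2 with a bond order of 1.28, C5-C1 with a bond order of 2.57 and N2-N6 with a bond order of 2.27. Between the partners, partner A has given up 0.12 e of charge at the transition state, and partner B has taken up 0.12 e of charge at the transition state.

Where on the way from reactants to product does the saddle point stand? C8-C5 stands at 29% of its change in bond order at the transition state, and N6-C1 stands at 21% of its change in bond order. The two forming bonds have made 25% of their change in bond order on average. The calculation assigns the step a synchronicity of 0.84 at the transition state. The blind forecast that the transition state would be early holds: the transition state is early.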